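The place to start in this drawing is what sits on or next to the reacting atoms: `N#CC[N:7]=[N+:3]=[N-:9].c1cncc([C:6]#[CH:1])c1>>N#CC[n:7]1[n:3][n:9][cH:1][c:6]1-c1cccnc1`. The step drawn here, read from left to right, is a 1,3-dipolar cycloaddition of an azide to an alkyne. The azide `N#CC[N:7]=[N+:3]=[N-:9]` is a chain of three nitrogens, N7, N3 and N9. N7 carries a methylene group, and that methylene carries a cyano group. N3, the middle nitrogen, has a formal plus charge and bears no substituent. N9, the end nitrogen, has a formal minus charge and bears no substituent either. The alkyne `[CH:1]#[C:6]c1cccnc1` has its triple bond between C6 and C1. C1 is the end of the alkyne and bears one hydrogen. C6 bears a pyridine ring, a six-membered ring with one nitrogen in it. The ring is joined to C6 through a ring carbon that is one atom removed from the ring nitrogen. Two bonds form in this step, and both join the azide to the alkyne. N7-C6 forms between the nitrogen with the methylene group and the alkyne carbon with the pyridine ring. N9-C1 forms between the end nitrogen and the alkyne carbon with the hydrogen. N7-N3 and N3-N9 are drawn double in the azide and are ring bonds in the product. C6-C1 is a triple bond in the alkyne and a ring bond in the product. What is new in the product `N#CC[n:7]1[n:3][n:9][cH:1][c:6]1-c1cccnc1` is a five-membered triazole ring. In that ring N7 bears the methylene group with its cyano group, C6 bears the pyridine ring, and C1 bears its hydrogen. Counted from the separated molecules: electronic energies, gas phase, geometries from B3LYP-D3(BJ)/def2-SVP throughout. At B3LYP/def2-SVP this step's barrier is 19.5 kcal/mol, at B3LYP-D3(BJ)/def2-SVP 11.8 kcal/mol: a move by -7.7 kcal/mol. Its class, 125 steps computed alike, has a median of -6.6 kcal/mol for that change, with eight of ten from -8.0 kcal/mol to -5.2 kcal/mol: this step lies inside that span. In eight of ten or more of these steps the class's median, added to the barrier at B3LYP/def2-SVP, gave the barrier at B3LYP-D3(BJ)/def2-SVP to within 1.4 kcal/mol: on a next step of the class computed alike allow for that much. Held against this step: the sum, 12.9 kcal/mol, lies 1.1 kcal/mol from the barrier at B3LYP-D3(BJ)/def2-SVP, 11.8 kcal/mol: inside the allowance.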